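Let us put both molecules on the board and read them as drawn. The first is `C[C:4](=[CH2:9])[C:1](C)=[O:6]`, an enone. Its carbonyl carbon C1 carries a methyl group and the oxygen O6. Next to it sits C4, which carries a methyl group of its own and is doubly bonded to the methylene end C9. The chain we care about runs O6, C1, C4, C9, with a double bond at either end of it. The second molecule is `C1[CH:2]=[CH:5]1`, a ring of three carbons in which C2 and C5 share the double bond and a methylene group bridges them.

The product is `C[C:4]1=[C:1](C)[O:6][C@@H:5]2C[C@@H:2]2[CH2:9]1`. Reading across, C9-C2 forms and O6-C5 forms, so the enone chain and the two alkene carbons close a ring of six. Inside that ring C4-C1 rises to a double bond, while C9-C4 drops to a single bond. The same holds at the carbonyl, where C1-O6 drops to a single bond. In the small ring, C2-C5 drops to a single bond, and that ring stays on, fused to the new one. In the transition state the reacting atoms form a ring of six atoms, and its shape is endo.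

What do we want to know? Where on the path does the transition state lie? How high is it? Do the bond changes come in one stage or in several? How far has each of the two new bonds come at the top?

Two conventions for the board. For the energies, the level is B3LYP-D3(BJ)/def2-SVP in the gas phase and the energies are given in electronic energy, unless something else is named; a barrier is counted from the complex of the two partners. For the bonds, by bond order is meant the Wiberg bond order in the IAO basis.

We start at the reactant end and look at the two gaps that have to close, one between carbons and one from oxygen to carbon: 3% into the stretch of the path in which the bonds change, the electronic energy at B3LYP-D3(BJ)/def2-SVP in the gas phase stands at 4.3 kcal/mol above the complex of the two partners; C9-C2 is 2.61 Å long (bond order 0.08), O6-C5 is 2.54 Å long (0.06).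

Next we ask for the top of the climb. In the calculation, the transition state comes at 38% of the stretch of the path in which the bonds change, and judged by how far the bond changes have come, the transition state is early. The height at that place comes out as a barrier of 11.4 kcal/mol in electronic energy above the complex of the two partners at B3LYP-D3(BJ)/def2-SVP in the gas phase. Single-point energies on the same geometries give a barrier of 16.4 kcal/mol in electronic energy above the complex of the two partners at ωB97M-V/def2-TZVP//B3LYP-D3(BJ)/def2-SVP in the gas phase.

How do the two new bonds compare at the top? The computed bond orders say that at the transition state, C9-C2 is further along than O6-C5. As for the shape of the whole event, along the path the bonds change in one stage.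

What remains is the product end, where we look again at the same two contacts and at the energy: 96% into the stretch of the path in which the bonds change, the electronic energy at B3LYP-D3(BJ)/def2-SVP in the gas phase stands at 32.2 kcal/mol below the complex of the two partners; C9-C2 is 1.55 Å long (bond order 0.97), O6-C5 is 1.58 Å long (0.87).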